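`CC(=O)N(C)[C:6]1=[C:4](C(F)(F)F)[N:1](C)[C:5](=[O:3])[C:9]1=O>>CC(=O)N(C)[C:6](/[C:4](C(F)(F)F)=[N:1]/C)=[C:9]=O.[C-:5]#[O+:3]`

`CCC[C:6]1=[C:4](C(F)(F)F)[N:1](C)[C:5](=[O:3])[C:9]1=O>>CCC[C:6](/[C:4](C(F)(F)F)=[N:1]/C)=[C:9]=O.[C-:5]#[O+:3]`

Read from left to right, both reactions drawn here are of one class: each is a loss of carbon monoxide from a pyrrole-2,3-dione to an imidoylketene.

The single change between the two structures sits on C6: the acetyl(methyl)amino member carries an acetyl(methyl)amino group there, bonded to the ring through its nitrogen, and the propyl member carries a propyl chain. Everything else in the two starting materials is the same. Each is a five-membered ring of one nitrogen and four carbons. Going round from the nitrogen, N1 bears a methyl group, C4 bears a trifluoromethyl group and is double-bonded to C6, C6 is bonded to C9, C9 is a carbonyl carbon, and C5 is a second carbonyl carbon, carrying O3 and closing the ring back to N1.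

In both members two bonds break, N1-C5 and C5-C9, and no bond forms between atoms that were apart. This frees C5 with O3 still on it, and the ring opens to a chain. N1-C4 rises to a double bond, C6-C4 drops to a single bond, C9-C6 rises to a double bond, and C5-O3 rises to a triple bond.

The changed group stands on C6, and neither breaking bond touches that atom. Its neighbour C9 is one end of C5-C9. The products of each reaction are carbon monoxide, made of C5 and O3, and an open-chain imidoylketene in which C6 holds the changed group and C9 keeps its oxygen.

Gaps of 1.0 kcal/mol or less are left uncalled; electronic energy and the level B3LYP-D3(BJ)/def2-SVP apply to every barrier here; both media use one set of geometries, optimised in the gas phase; the zero of both barriers is the reactant at its lowest located minimum.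

In the gas phase the calculation gives 49.8 kcal/mol for the acetyl(methyl)amino member and 51.5 kcal/mol for the propyl member; the acetyl(methyl)amino member's is the lower by 1.7 kcal/mol.

For the acetyl(methyl)amino member the barrier in a conductor-like polarizable continuum model of acetonitrile is 53.2 kcal/mol, for the propyl member it is 55.2 kcal/mol; the gap is 2.0 kcal/mol, and the lower barrier is the acetyl(methyl)amino member's.

The barriers move by +3.4 kcal/mol for the acetyl(methyl)amino member and by +3.7 kcal/mol for the propyl member between the gas phase and the conductor-like model of acetonitrile; the gap, the propyl member's barrier less the acetyl(methyl)amino member's, goes from +1.7 kcal/mol to +2.0 kcal/mol: a move of 0.3 kcal/mol.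

Taking the counted pairs of the class together, 252 pairs of 158 reactions, 5.2 kcal/mol is the median size of a barrier's move and 0.6 kcal/mol that of a gap's; eight of ten gaps move by 1.4 kcal/mol or less; 186 of the pairs have a gap that is called in the gas phase: in the conductor-like model of acetonitrile the order is kept in 172 of these, turned round in none and too close to call in 14; this pair is among those counted.

As for a further pair of this class, what the gap is in the gas phase serves as the estimate in the conductor-like model of acetonitrile, and eight of ten stay within 1.4 kcal/mol of that; a single barrier is another matter: its median move, 5.2 kcal/mol, is at least twice the gap's, 0.6 kcal/mol; what is counted is what the change of medium does to a pair's gap, not the error of the continuum model.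

For this pair the gap's move is 0.3 kcal/mol: within the 1.4 kcal/mol that covers eight cases of ten; and the order stands: the lower barrier is the acetyl(methyl)amino member's in the gas phase and in the conductor-like model of acetonitrile.

How often such an estimate holds was counted on some computed cases of the class; for further cases it may hold less often.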